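`CCCC[C@:8]1([Cl:2])[N:9]=[N:3]1`

Which bonds have to be made and broken at C8, N9 and N3 in `CCCC[C@:8]1([Cl:2])[N:9]=[N:3]1>>CCCC[C:8][Cl:2].[N:9]#[N:3]`, and what stands on each side of the step as drawn? As drawn, from left to right, this step is a loss of dinitrogen from a diazirine to a carbene. C8-N9 and C8-N3 break, and no new pair of atoms is bonded on the product side. The reactant `CCCC[C:8]1([Cl:2])[N:9]=[N:3]1` holds a three-membered ring of C8, N9 and N3, with a double bond between N9 and N3. Outside the ring, C8 carries Cl2 and an unbranched butyl chain, and it bears no hydrogen. N9 and N3 carry no substituent. With both bonds to C8 gone, the ring is open, and the two nitrogen atoms make up the separate molecule `[N:9]#[N:3]`, dinitrogen, in which N9-N3 is a triple bond. In the other product, `CCCC[C:8][Cl:2]`, C8 is the carbene carbon, with two bonds: one to Cl2 and one to the butyl chain. All three species are neutral as drawn. Both levels are run on one set of geometries, from B3LYP-D3(BJ)/def2-SVP; a reaction energy is the difference between the separate, relaxed molecules of the two sides; the energies are electronic, in the gas phase. This step's reaction energy is 11.9 kcal/mol at M06-2X/def2-TZVP and 9.2 kcal/mol at ωB97M-V/def2-TZVP: a shift of -2.7 kcal/mol. For this class (107 counted steps), the median shift is -2.6 kcal/mol and eight of ten fall between -2.9 kcal/mol and -1.8 kcal/mol; this step, one of those counted, lies inside that span. As to a further step of the class, the estimate of the reaction energy at ωB97M-V/def2-TZVP is the value at M06-2X/def2-TZVP less 2.6 kcal/mol, with a margin of 0.8 kcal/mol, that span's farthest reach from its median; that margin is on the change of level alone. Worked on this step, 11.9 kcal/mol less 2.6 kcal/mol makes 9.3 kcal/mol; the value computed at ωB97M-V/def2-TZVP is 9.2 kcal/mol, a gap of 0.1 kcal/mol, inside the margin.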